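`F[C:6]F.C[C:5]1=[CH:4]CCC1=O>>C[C@:5]12C(=O)CC[C@H:4]1[C:6]2(F)F`

`F[C:6]F.COC(=O)[C:5]1=[CH:4]CCC1=O>>COC(=O)[C@@:5]12C(=O)CC[C@@H:4]1[C:6]2(F)F`

Taken from left to right as drawn, each of the two reactions is an addition of a singlet carbene to an alkene (cyclopropanation).

Both reactions share one partner and one pair of reacting ring atoms. On each left-hand side stands the carbene carbon C6, which carries two fluorine atoms, beside a five-membered ring ketone whose ring holds the double bond C5-C4. C5 is the ring atom bonded to the carbonyl carbon, and C4 bears a hydrogen. On each right-hand side stands one bicyclic ketone. It has two bonds that the left-hand side lacks: C6-C5 and C6-C4 form, so C4, C5 and C6 close a three-membered ring that shares the bond C5-C4 with the five-membered ring. C5-C4 drops to a single bond. The one group that is changed stands on C5: the methyl member carries a methyl group there, and the methoxycarbonyl member carries a methoxycarbonyl group, bonded to C5 through its carbonyl carbon. On the left-hand side this group sits on an atom of the double bond. On the right-hand side it sits on a carbon that belongs to both rings. On either side, then, it stands directly on an atom whose bonds change and next to C4.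

Right-hand side less left-hand side, taken between the separate, relaxed molecules of the two sides: that is either member's reaction energy; the reaction energies compared are electronic ones, from the single level B3LYP-D3(BJ)/def2-SVP; lower means more negative or less positive, and a lower member is named only where the two differ by more than 1.0 kcal/mol; reactants and products keep their gas-phase structures, and the solvent model is applied to these in a single-point calculation. In the gas phase, -50.4 kcal/mol is computed as the reaction energy of the methyl member, -49.8 kcal/mol as that of the methoxycarbonyl member: too close to call, the difference being 0.6 kcal/mol. The reaction energies in a conductor-like polarizable continuum model of toluene are -49.7 kcal/mol (the methyl member) and -48.5 kcal/mol (the methoxycarbonyl member); the methyl member's reaction energy is the lower of the two, by 1.2 kcal/mol. Subtracting the methyl member's reaction energy from the methoxycarbonyl member's gives the energy of a formal exchange: the methoxycarbonyl member's reaction forwards, the methyl member's backwards. The step from the gas phase to the conductor-like model of toluene changes the reaction energy of the methyl member by +0.7 kcal/mol and that of the methoxycarbonyl member by +1.3 kcal/mol; the difference was +0.6 kcal/mol and becomes +1.2 kcal/mol: a change of 0.6 kcal/mol. In this class, where 106 pairs of 78 reactions are counted, by size, reaction energies shift by 0.3 kcal/mol in the median and differences change by 0.1 kcal/mol; eight in ten differences change by no more than 0.3 kcal/mol; of 65 pairs with a lower member in the gas phase, that member is still the lower in the conductor-like model of toluene in 64, the other one in none, and the call is too close in 1; this pair is one of the pairs counted for the class. If a pair is a new one of this class, take the difference in the conductor-like model of toluene to be its value in the gas phase: within 0.3 kcal/mol of that value eight times out of ten; the lower member stays the lower in 64 of 65 pairs that can be ranked; single reaction energies are shifted at least twice as much, 0.3 kcal/mol against 0.1 kcal/mol in the median; the 0.3 kcal/mol reflects how the differences scatter, not how accurate the continuum model is. Carried over unchanged, this pair's difference would be off by 0.6 kcal/mol, outside the 0.3 kcal/mol allowed; no ranking can be given in the gas phase; in the conductor-like model of toluene the methyl member is the lower.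

How often such an estimate holds was counted on some computed cases of the class; for further cases it may hold less often.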